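`[BH3-:4][NH3+:3].N#CC[N:1]=[CH2:5]`

In both reactions the same reagent, `[BH3-][NH3+]`, faces a carbon-nitrogen double bond with a methylene end, C5, and both reactions pass hydrogen from that reagent to the two atoms of this double bond. The cyanomethyl member is drawn as `[BH3-:4][NH3+:3].N#CC[N:1]=[CH2:5]>>[BH2:4][NH2:3].N#CC[NH:1][CH3:5]`. H3 moves from N3 to N1, and H4 moves from B4 to C5. H3-N1 and H4-C5 form, H3-N3 and B4-H4 break, and C5-N1 drops to a single bond. Boron and nitrogen leave as `BN` in each case.

The one change sits on N1, an atom that gains a bond in this step: the group there is cyanomethyl in `[CH2:5]=[N:1]CC#N` and cyclobutyl in `[CH2:5]=[N:1]C1CCC1`. C5 stands next to this position, while B4 and N3 belong to the reagent. What does the exchange of groups do to the barrier? Do the bonds at N1 respond in the same way as those at C5? And where does each reaction end?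

Throughout, energies are given in electronic energy at ωB97M-V/def2-TZVP//B3LYP-D3(BJ)/def2-SVP in the gas phase, unless something else is named, and a barrier is counted from the separated molecules. In the calculation, from the cyanomethyl member to the cyclobutyl member the barrier in electronic energy above the separated molecules at ωB97M-V/def2-TZVP//B3LYP-D3(BJ)/def2-SVP in the gas phase goes up by 4.9 kcal/mol, from 7.7 kcal/mol to 12.6 kcal/mol. A second pair of values stands beside these: the barrier in electronic energy above the separated molecules at B3LYP-D3(BJ)/def2-SVP in the gas phase for the cyanomethyl member, -0.8 kcal/mol, is lower than that for the cyclobutyl member, 4.6 kcal/mol.

The transition states come next, and bond orders are Wiberg bond orders in the IAO basis and charges are IAO charges, at B3LYP-D3(BJ)/def2-SVP. The transition state is early in both members. Attention turns to H3-N1, the new bond at the atom that carries the group. How long is it in each member? H3-N1 at the transition state of the cyanomethyl member, 1.48 Å, is longer than that bond at the transition state of the cyclobutyl member, 1.35 Å. The bond that gives up this hydrogen is H3-N3, and H3-N3 at the transition state of the cyanomethyl member, 1.16 Å, is shorter than that bond at the transition state of the cyclobutyl member, 1.24 Å. On the carbon side, H4 stands between C5 and B4. H4-C5 at the transition state of the cyanomethyl member, 1.40 Å, is shorter than that bond at the transition state of the cyclobutyl member, 1.56 Å, and B4-H4 at the transition state of the cyclobutyl member, 1.34 Å, is shorter than that bond at the transition state of the cyanomethyl member, 1.38 Å.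

How evenly do these bonds change within each member? B4-H4 is further along than H3-N3 at the transition state of the cyanomethyl member, and at the transition state of the cyanomethyl member, H3-N3 and H3-N1 are about equally far along. The computed picture for the other member reads differently: at the transition state of the cyclobutyl member, H3-N1, H4-C5, H3-N3 and B4-H4 are about equally far along.

Charges can be set side by side as well. On N1, the atom that carries the group, the charge on N1 at the transition state of the cyclobutyl member, -0.35 e, is more positive than that at the transition state of the cyanomethyl member, -0.41 e. C5 is the other end of the double bond, and there the charge on C5 at the transition state of the cyclobutyl member, -0.08 e, is more positive than that at the transition state of the cyanomethyl member, -0.11 e. At boron, the charge on B4 at the transition state of the cyanomethyl member, -0.18 e, is more positive than that at the transition state of the cyclobutyl member, -0.24 e. At the other end of the transfer to N1, the two members are about the same in the charge on H3 and the charge on N3, all at the transition state.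

At the end of the step, the reaction energy in electronic energy between the separate, relaxed molecules of the two sides at ωB97M-V/def2-TZVP//B3LYP-D3(BJ)/def2-SVP in the gas phase for the cyclobutyl member, -31.4 kcal/mol, is higher than that for the cyanomethyl member, -34.9 kcal/mol.

Does the barrier go along with the H3-N3 distance at the transition state?

In this pair the lower barrier in electronic energy above the separated molecules at ωB97M-V/def2-TZVP//B3LYP-D3(BJ)/def2-SVP in the gas phase goes with the shorter H3-N3 distance at the transition state.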